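In `CC(C)(C)c1ccc[n:6][c:7]1[N:8]=[N+:5]=[N-:3]>>CC(C)(C)c1ccc[n:6]2[c:7]1[n:8][n:5][n:3]2`, the reacting atoms lie at one edge of a pyridine ring: N6 is the ring nitrogen, C7 is the ring carbon beside it, and C7 carries the azido group, the chain N8, N5, N3. On the other side of C7, the neighbouring ring carbon bears a tert-butyl group, and no bond of that group changes between the two sides of the reaction.

As drawn, from left to right, this step is an azide-tetrazole ring closure.

As drawn, N8 is joined to C7 by a single bond, and double bonds run along the chain from N8 through N5 to N3. N5 carries a formal positive charge and N3 a formal negative charge, and the molecule is neutral overall. N6 has two ring neighbours, C7 and a ring carbon that bears a hydrogen, and it carries no substituent. N3, at the free end of the chain, is bonded to N5 alone.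

One bond forms in this step: N6-N3, between the ring nitrogen and the end of the chain. No bond breaks as drawn. C7-N8, a single bond in the reactant, gains double-bond character, and N8-N5, drawn as a double bond in the reactant, loses double-bond character. N5-N3, drawn as a double bond in the reactant, remains a bond between the same two atoms in the product.

The product contains a new five-membered ring, fused to the pyridine ring. The two rings share N6 and C7. N6 now bears three neighbours, N3 bears N5 and N6, and the formal charges are gone.

Electronic energies in the gas phase, barriers from the reactant at its lowest located minimum; both levels on geometries from B3LYP-D3(BJ)/def2-SVP. 18.8 kcal/mol at B3LYP/def2-SVP, 18.3 kcal/mol at B3LYP-D3(BJ)/def2-SVP: this step's barrier moves by -0.5 kcal/mol between the two. The class's own record, 355 steps computed alike: a median move of -0.6 kcal/mol, eight of ten from -1.0 kcal/mol to -0.5 kcal/mol: this step lies at the upper edge of that span. A next step of this class computed alike: its barrier at B3LYP/def2-SVP plus the class's median, give or take 0.4 kcal/mol, is what to expect at B3LYP-D3(BJ)/def2-SVP: it held in eight of ten or more of these steps. This step's own sum, 18.2 kcal/mol, misses its barrier at B3LYP-D3(BJ)/def2-SVP by 0.1 kcal/mol: within the allowance.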